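Look at the reactant `C[C:8](=[C:6]=N)/[CH:5]=[CH:2]\O` and read what sits where. C8 carries a methyl group and is joined to C6 by a double bond, and C6 is in turn doubly bonded to a nitrogen that bears one hydrogen. On its other side C8 is singly bonded to C5, and C5 is doubly bonded to C2, the carbon with the hydroxyl group. So you have a chain of four carbons, C6, C8, C5, C2, with its two ends unconnected.

Now look at the product `[H]/N=[C:6]1\[C:8](C)=[CH:5][CH:2]1O`. What has changed? The two ends are joined: C2-C6 forms, and a carbon ring closes. C8-C6 drops to a single bond, C8-C5 rises to a double bond, and C2-C5 drops to a single bond. The nitrogen stays doubly bonded to C6 and now hangs outside the ring, while the hydroxyl group stays on C2 and the methyl group on C8. At the saddle point the reacting atoms form a ring of four atoms.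

How high is the barrier for this closure, and how does the number depend on the level that you name with it? You need a convention before any energy, and here it is: the level is B3LYP-D3(BJ)/def2-SVP in the gas phase and the energies are given in electronic energy, unless something else is named; a barrier is counted from the minimum at the reactant end of the path. The saddle point and the minima on both sides were optimised at that level, and every other level is a single point on those structures.

Take the shifts before the barriers. What does the dispersion term do? The calculation finds that at B3LYP-D3(BJ)/def2-SVP, in electronic energy, the D3(BJ) dispersion term moves the barrier, counted from the minimum at the reactant end of the path, by 0.4 kcal/mol, which counts as about the same. And what happens on going to the other level? Here, in electronic energy in the gas phase, the change from B3LYP-D3(BJ)/def2-SVP to M06-2X/def2-TZVP//B3LYP-D3(BJ)/def2-SVP raises the barrier, counted from the minimum at the reactant end of the path, by 1.4 kcal/mol.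

Now you can set the barriers themselves beside one another: with the saddle point and the minima on both sides kept as optimised at B3LYP-D3(BJ)/def2-SVP, the barrier in electronic energy above the minimum at the reactant end of the path in the gas phase comes to 44.1 kcal/mol at B3LYP-D3(BJ)/def2-SVP, 44.5 kcal/mol at B3LYP/def2-SVP and 45.5 kcal/mol at M06-2X/def2-TZVP.

What about the two ends of the path? At the level of the geometry the closure has a reaction energy of 1.9 kcal/mol in electronic energy between the minima at the two ends of the path at B3LYP-D3(BJ)/def2-SVP in the gas phase. With the dispersion term left out you get a reaction energy of 1.9 kcal/mol in electronic energy between the minima at the two ends of the path at B3LYP/def2-SVP//B3LYP-D3(BJ)/def2-SVP in the gas phase. The third level gives a reaction energy of 0.0 kcal/mol in electronic energy between the minima at the two ends of the path at M06-2X/def2-TZVP//B3LYP-D3(BJ)/def2-SVP in the gas phase.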